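`C[CH:6]([OH:5])[C:7](=O)[O:1][CH:10]=[O:3]`

On C6 of the reactant `C[CH:6]([OH:5])[C:7](=O)[O:1][CH:10]=[O:3]` sit a methyl group, a hydrogen and a hydroxyl group, made up of O5 and H5. Next to C6 stands C7, a carbonyl carbon that O1 links to C10, and C10 is a formyl carbon, bearing a hydrogen and the double-bonded O3. The reaction as drawn is `C[CH:6]([OH:5])[C:7](=O)[O:1][CH:10]=[O:3]>>C[CH:6]=[O:5].O=[C:7]1[O:1][CH:10]1[OH:3]`. The class of this step gathers steps that start from one molecule, drawn from two public data sets and recomputed at one level, in each of which, as here, a carbon-carbon bond forms, a hydrogen-oxygen bond forms, a carbon-carbon bond breaks, a hydrogen-oxygen bond breaks, a carbon-oxygen single bond becomes a double bond and a carbon-oxygen double bond becomes a single bond. For the class it counts which bonds change and which of them share an atom, nothing else in the molecule; no member has more than 10 non-hydrogen atoms. The reactant is a mixed anhydride of lactic acid and formic acid, and it gives two molecules, `C[CH:6]=[O:5]`, which is acetaldehyde, and `O=[C:7]1[O:1][CH:10]1[OH:3]`. Two bonds break and two form. C6-C7 breaks, which parts the carbon bearing the hydroxyl group from the carbonyl carbon C7. O5-H5 breaks as well, and O3-H5 forms, placing H5 on O3. C6-O5 rises to a double bond, and C6 becomes the aldehyde carbon, bearing the methyl group and its hydrogen. C10-O3 drops to a single bond, leaving a hydroxyl group on C10. C7-C10 forms and closes a three-membered ring with O1, the new ring of the second product. At the saddle point H5, O5, C6, C7, C10 and O3 form a ring, and O1 lies outside it. Both barriers count from the minimum at the reactant end of the path, at B3LYP-D3(BJ)/def2-SVP in the gas phase, with geometries and harmonic frequencies of that level; in this class one molecule passes through the saddle point. At absolute zero the vibrations still hold energy, the zero-point energy; its change up to the saddle point corrects the electronic barrier. The electronic barrier of this step, 72.6 kcal/mol, becomes 68.4 kcal/mol with zero-point energy: the correction amounts to -4.2 kcal/mol. 162 steps of the class are counted: their median correction is -3.3 kcal/mol, and four of five run from -4.6 kcal/mol to -2.2 kcal/mol; this step's correction lies inside that range. To estimate a further step of this class, take 3.3 kcal/mol off its electronic barrier and expect to be within 1.3 kcal/mol, as for at least four in five counted steps. 72.6 kcal/mol less 3.3 kcal/mol leaves 69.3 kcal/mol; computed: 68.4 kcal/mol; the gap, 0.9 kcal/mol, lies inside the margin.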